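Two reactions to keep apart: `[N-:9]=[N+:3]=[O:5].C/[CH:7]=[CH:1]/OC(F)(F)F>>C[C@@H:7]1[O:5][N:3]=[N:9][C@H:1]1OC(F)(F)F` and `[N-:9]=[N+:3]=[O:5].C/[CH:7]=[CH:1]/CC#N>>C[C@@H:7]1[O:5][N:3]=[N:9][C@H:1]1CC#N`. The pair shown is made of two reactions of a single class: each time, from left to right as drawn, a 1,3-dipolar cycloaddition of nitrous oxide to an alkene.

One change separates the two structures: the group on C1, a trifluoromethoxy group in the trifluoromethoxy member and a cyanomethyl group in the cyanomethyl member. Left-hand side, both members: nitrous oxide, with N9 at one end, N3 in the middle and O5 at the other end, as a separate molecule beside an alkene whose double bond joins C7 and C1. Right-hand side, both members: one molecule, a five-membered ring of O5, N3, N9, C1 and C7. Two bonds are new there: O5-C7 and N9-C1. C7-C1 drops to a single bond, and O5-N3 drops to a single bond. The formal charges on N9 and N3 are gone. Now the group. On the left it stands on C1, an alkene carbon, and on the right on C1 again, now a ring carbon that holds the new bond to N9. In the trifluoromethoxy member the group's oxygen is the atom bonded to C1, and the three fluorines stand on the carbon beyond it. In the cyanomethyl member a methylene carbon is bonded to C1, and the cyano group stands on that methylene, one atom away from C1.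

Only the level changes; the reaction energies stay electronic and in the gas phase; for both members the reaction energy is taken between the separate, relaxed molecules of the two sides, right-hand side less left-hand side; reactants and products keep the structures optimised at B3LYP-D3(BJ)/def2-SVP, at whichever level their energy is computed; reaction energies are ranked with their signs, the more negative being the lower, and not ranked at 1.0 kcal/mol or less apart. For the reaction energy at M06-2X/def2-TZVP the calculation returns -9.1 kcal/mol for the trifluoromethoxy member and -10.3 kcal/mol for the cyanomethyl member; the two differ by 1.2 kcal/mol, with the cyanomethyl member the lower. The trifluoromethoxy member has a reaction energy of -11.8 kcal/mol at ωB97M-V/def2-TZVP, the cyanomethyl member one of -12.6 kcal/mol; the two differ by 0.8 kcal/mol: too close to call. On paper, the cyanomethyl member's reaction forwards and the trifluoromethoxy member's backwards add up to an exchange, whose energy is the cyanomethyl member's reaction energy less the trifluoromethoxy member's. Putting ωB97M-V/def2-TZVP in place of M06-2X/def2-TZVP shifts the trifluoromethoxy member's reaction energy by -2.7 kcal/mol and the cyanomethyl member's by -2.3 kcal/mol; with its sign, the difference is -1.2 kcal/mol before and -0.8 kcal/mol after the change, 0.4 kcal/mol apart. For this class the count runs over 245 pairs, which draw on 216 reactions: by size, reaction energies shift by 2.2 kcal/mol in the median and differences change by 0.2 kcal/mol; eight in ten differences change by no more than 0.5 kcal/mol; of 173 pairs with a lower member at M06-2X/def2-TZVP, that member is still the lower at ωB97M-V/def2-TZVP in 167, the other one in none, and the call is too close in 6; this pair was itself counted for the class. In the case of one more pair from this class, take the difference at ωB97M-V/def2-TZVP to be its value at M06-2X/def2-TZVP: within 0.5 kcal/mol of that value eight times out of ten; the lower member stays the lower in 167 of 173 pairs that can be ranked; one reaction energy alone shifts by 2.2 kcal/mol in the median, at least double the 0.2 kcal/mol of a difference; the 0.5 kcal/mol reflects how the differences scatter, not how accurate either level is. In this pair the difference changes by 0.4 kcal/mol, within the rule's 0.5 kcal/mol; the ranking that can be given at M06-2X/def2-TZVP, with the cyanomethyl member lower, is too close to call at ωB97M-V/def2-TZVP.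

How often such an estimate holds was counted on some computed cases of the class; for further cases it may hold less often.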